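Look at the two molecules as drawn before you think about any energy. The diene `CC/[CH:7]=[CH:9]/[CH:6]=[CH2:5]` carries an ethyl group on C7, while its other end, C5, is a plain methylene. The alkene `C/[CH:4]=[CH:8]/C#N` has a methyl group on C4 and a cyano group on C8. What has to happen to reach `CC[C@H:7]1[CH:9]=[CH:6][CH2:5][C@@H:4](C)[C@@H:8]1C#N`? Two new bonds: C5-C4 forms and C7-C8 forms. Meanwhile C6-C9 rises to a double bond, and each of C5-C6, C9-C7 and C4-C8 drops to a single bond. So the ethyl-bearing carbon ends up joined to the cyano-bearing carbon, and the methylene end to the methyl-bearing carbon. At the saddle point the reacting atoms form a ring of six atoms, and the arrangement is exo.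

The saddle point and the minima on both sides were optimised at B3LYP-D3(BJ)/def2-SVP; every other level you will meet here is a single point on those geometries. Now the questions. How high is the barrier at the level of the geometries? What do the other levels give for the same saddle point? And by how much does each differ from the starting value?

One convention before any energy: unless something else is named, an energy here is an electronic energy at B3LYP-D3(BJ)/def2-SVP in the gas phase, and a barrier is counted from the separated molecules. With that settled, take the levels by name, one after another: on the geometries optimised at B3LYP-D3(BJ)/def2-SVP, the saddle point's and those of the minima on both sides, the barrier in electronic energy above the separated molecules in the gas phase comes to 13.4 kcal/mol at B3LYP-D3(BJ)/def2-SVP, 16.4 kcal/mol at B3LYP-D3(BJ)/def2-TZVP, 11.7 kcal/mol at PBE0-D3(BJ)/def2-SVP, 17.2 kcal/mol at ωB97X-D/def2-SVP and 20.0 kcal/mol at ωB97X-D/def2-TZVP.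

The reaction energies get their own look. For the geometry's own level the calculation finds a reaction energy in electronic energy between the separate, relaxed molecules of the two sides at B3LYP-D3(BJ)/def2-SVP in the gas phase that comes to -41.8 kcal/mol. Next in the list comes a reaction energy in electronic energy between the separate, relaxed molecules of the two sides at B3LYP-D3(BJ)/def2-TZVP//B3LYP-D3(BJ)/def2-SVP in the gas phase that comes to -34.8 kcal/mol. Then you have a reaction energy in electronic energy between the separate, relaxed molecules of the two sides at PBE0-D3(BJ)/def2-SVP//B3LYP-D3(BJ)/def2-SVP in the gas phase that comes to -51.6 kcal/mol. The remaining pair are a reaction energy in electronic energy between the separate, relaxed molecules of the two sides at ωB97X-D/def2-SVP//B3LYP-D3(BJ)/def2-SVP in the gas phase that comes to -50.2 kcal/mol and a reaction energy in electronic energy between the separate, relaxed molecules of the two sides at ωB97X-D/def2-TZVP//B3LYP-D3(BJ)/def2-SVP in the gas phase that comes to -43.7 kcal/mol.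

Which way does each shift of the barrier go, and how big is it? Keep the same order. In electronic energy in the gas phase, the change from B3LYP-D3(BJ)/def2-SVP to B3LYP-D3(BJ)/def2-TZVP//B3LYP-D3(BJ)/def2-SVP raises the barrier, counted from the separated molecules, by 3.0 kcal/mol. In electronic energy in the gas phase, the change from B3LYP-D3(BJ)/def2-SVP to PBE0-D3(BJ)/def2-SVP//B3LYP-D3(BJ)/def2-SVP lowers the barrier, counted from the separated molecules, by 1.7 kcal/mol. In electronic energy in the gas phase, the change from B3LYP-D3(BJ)/def2-SVP to ωB97X-D/def2-SVP//B3LYP-D3(BJ)/def2-SVP raises the barrier, counted from the separated molecules, by 3.8 kcal/mol. In electronic energy in the gas phase, the change from B3LYP-D3(BJ)/def2-SVP to ωB97X-D/def2-TZVP//B3LYP-D3(BJ)/def2-SVP raises the barrier, counted from the separated molecules, by 6.6 kcal/mol.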